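Start with the drawing: `CCOC(=O)[C:4](COC/[CH:6]=[CH:2]/[CH:9]=[CH2:7])=[CH2:8]>>CCOC(=O)[C@:4]12COC[C@@H:6]1[CH:2]=[CH:9][CH2:7][CH2:8]2`. C4 carries the ester group and is double-bonded to C8, a bare methylene end. C6 carries one hydrogen and starts a run of two double bonds, C2-C6 and C7-C9, and the run ends at C7, another bare methylene. A tether of a methylene, an ether oxygen and a methylene links C4 to C6. Two bonds form, C7-C8 and C6-C4. C2-C6 drops to a single bond, C7-C9 drops to a single bond, C8-C4 drops to a single bond, and C9-C2 rises to a double bond. The product as drawn has a six-membered carbon ring fused to a five-membered ring that holds the ether oxygen, and the ester group stays on a ring-fusion carbon.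

The step drawn here, read from left to right, is an intramolecular Diels-Alder reaction.

The transition state of this step is trans.

What should such a ring closure cost? The forecaster reasoned that the short tether must fold. The forecaster judged a trans fusion of these two rings to be a costly arrangement. The forecaster expected the ester group to lower the empty orbital of the C4-C8 double bond and to polarize that bond. That should make bond formation uneven, and the tether should help by holding the partners near each other. These two aids should offset part of the cost of the trans approach. On the energy of the whole step, the forecaster reasoned that trading two pi bonds for two sigma bonds should be strongly downhill. The forecaster expected part of that gain to go on the fused rings, and that the ester group would lose its conjugation with the C4-C8 double bond.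

Now the figures. The level is ωB97M-V/def2-TZVP//B3LYP-D3(BJ)/def2-SVP in the gas phase and the energies are given in electronic energy, unless something else is named; a barrier is counted from the reactant at its lowest located minimum.

The calculation gives a barrier of 24.0 kcal/mol in electronic energy above the reactant at its lowest located minimum at ωB97M-V/def2-TZVP//B3LYP-D3(BJ)/def2-SVP in the gas phase. The blind forecast of 27.0 kcal/mol for the barrier in electronic energy above the reactant at its lowest located minimum at ωB97M-V/def2-TZVP//B3LYP-D3(BJ)/def2-SVP in the gas phase lies 3.0 kcal/mol over the calculated value.

The minimum at the reactant end of the path is a starting point of its own. Counting from there yields a barrier of 21.1 kcal/mol in electronic energy above the minimum at the reactant end of the path at ωB97M-V/def2-TZVP//B3LYP-D3(BJ)/def2-SVP in the gas phase.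

Next, keep the geometries and change the method. With the saddle point and the minima on both sides kept as optimised at B3LYP-D3(BJ)/def2-SVP, the barrier in electronic energy above the reactant at its lowest located minimum in the gas phase comes to 19.4 kcal/mol at B3LYP-D3(BJ)/def2-SVP, 18.9 kcal/mol at B3LYP-D3(BJ)/6-31G(d), 21.5 kcal/mol at M06-2X/6-31G(d), 24.9 kcal/mol at ωB97X-D/6-311+G(d,p) and 24.0 kcal/mol at ωB97M-V/def2-TZVP. Taken one at a time, in electronic energy in the gas phase, the change from B3LYP-D3(BJ)/def2-SVP to B3LYP-D3(BJ)/6-31G(d)//B3LYP-D3(BJ)/def2-SVP moves the barrier, counted from the reactant at its lowest located minimum, by 0.5 kcal/mol, which counts as about the same. Next, in electronic energy in the gas phase, the change from B3LYP-D3(BJ)/def2-SVP to M06-2X/6-31G(d)//B3LYP-D3(BJ)/def2-SVP raises the barrier, counted from the reactant at its lowest located minimum, by 2.1 kcal/mol. Then, in electronic energy in the gas phase, the change from B3LYP-D3(BJ)/def2-SVP to ωB97X-D/6-311+G(d,p)//B3LYP-D3(BJ)/def2-SVP raises the barrier, counted from the reactant at its lowest located minimum, by 5.5 kcal/mol.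

The surrounding medium comes last. Going from the gas phase to a conductor-like polarizable continuum model of toluene at B3LYP-D3(BJ)/def2-SVP, in electronic energy, moves the barrier, counted from the reactant at its lowest located minimum, by 0.5 kcal/mol, which counts as about the same. Then, going from the gas phase to the SMD (solvation model based on density) continuum model of toluene at B3LYP-D3(BJ)/def2-SVP, in electronic energy, moves the barrier, counted from the reactant at its lowest located minimum, by 0.1 kcal/mol, which counts as about the same. Finally, going from the gas phase to the SMD (solvation model based on density) continuum model of acetonitrile at B3LYP-D3(BJ)/def2-SVP, in electronic energy, moves the barrier, counted from the reactant at its lowest located minimum, by 0.6 kcal/mol, which counts as about the same.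

That leaves where the step leads. The path ends at a reaction energy of -35.5 kcal/mol in electronic energy between the minima at the two ends of the path at ωB97M-V/def2-TZVP//B3LYP-D3(BJ)/def2-SVP in the gas phase. The calculation also has a reaction energy of -31.0 kcal/mol in electronic energy between the minima at the two ends of the path at B3LYP-D3(BJ)/def2-SVP in the gas phase. A third figure is a reaction energy of -32.8 kcal/mol in electronic energy between the separate, relaxed molecules of the two sides at ωB97M-V/def2-TZVP//B3LYP-D3(BJ)/def2-SVP in the gas phase. The blind forecast of -34.0 kcal/mol for the reaction energy in electronic energy between the separate, relaxed molecules of the two sides at ωB97M-V/def2-TZVP//B3LYP-D3(BJ)/def2-SVP in the gas phase lies 1.2 kcal/mol under the calculated value and counts as a hit.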